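`C=[CH:8][O:4]/[C:7](C)=[N:9]/O`

In step 1 C8-N9 forms and C8-O4 breaks. What that leaves behind can be read off the drawings. The reactant `C=CO/C(C)=N/O`, with labels `C=[CH:8][O:4]/[C:7](C)=[N:9]/O`, is built around C7. This carbon carries a methyl group, a double bond to N9 and a single bond to O4; N9 bears a hydroxyl group as its second substituent. O4 holds a vinyl group by the inner carbon C8, the carbon that also bears H8, and the outer carbon of the vinyl group is a terminal methylene. C8, O4, C7 and N9 stand in a row in the drawing, each bonded to the next. A bond between the two outer members of this row closes a ring, and at the saddle point the reacting atoms form a ring of four atoms. C8-N9 forms and C8-O4 breaks, and the vinyl group stands on nitrogen in place of oxygen. The product is `C=CN(O)C(C)=O`, with labels `C=[CH:8][N:9](O)[C:7](C)=[O:4]`: one molecule, an isomer of the reactant. In it N9 has three substituents, namely C8, the hydroxyl group and C7. As drawn, C7-N9 drops to a single bond and C7-O4 rises to a double bond. O4 is a carbonyl oxygen whose only partner is C7. The methyl group on C7, the hydroxyl group on N9 and the double bond of the vinyl group are drawn alike on both sides.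

How far has each of the two bonds to C8 come at the saddle point? For the numbers on this, bond orders are Wiberg bond orders in the IAO basis and charges are IAO charges, at B3LYP-D3(BJ)/def2-SVP on the data set's geometries. The optimised structure has lengths of 1.83 Å for C8-O4 and 1.89 Å for C8-N9 at the saddle point of step 1. The calculation finds there a bond order of 0.49 for C8-O4 and a bond order of 0.48 for C8-N9. The two ring bonds at C7 come out with a bond order of 1.52 for C7-N9 and a bond order of 1.31 for C7-O4. How high does this four-membered saddle point lie? What is given here are electronic energies, without zero-point or thermal corrections, at B3LYP-D3/TZVP in the gas phase, and a barrier counts from the side before its step, each molecule optimised on its own. Energies: the RGD1 data set's own, at B3LYP-D3/TZVP; bond orders and charges: ours, at B3LYP-D3(BJ)/def2-SVP on its geometries; the set tied each saddle point to its reaction by a trained classifier and reports no path followed from any of them at a DFT level. The data set lists step 1 in the opposite direction: there the side told here as the reactant is listed as the product, and the barrier told here is counted from the data set's own energies of the saddle point and of that side. The climb comes out as a barrier of 49.2 kcal/mol for step 1. The two sides of the isomerisation give a reaction energy of -16.6 kcal/mol for step 1.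

One atom, one label, from the first structure to the last: that is our bookkeeping. Among like atoms of a molecule the calculations do not say which one carries a label on.

In step 2 C7-H8 forms and C8-H8 and N9-C7 break. In the reactant of this step, `C=[CH:8][N:9](O)[C:7](C)=[O:4]`, C8 holds H8 and is bonded to N9, and N9 is bonded to the carbonyl carbon C7. H8, C8, N9 and C7 are the reacting atoms, and at the saddle point they form a ring of four atoms. C7-H8 forms, C8-H8 breaks and N9-C7 breaks; two molecules result. One contains C7 with its methyl group, its double bond to O4 and this hydrogen: it is acetaldehyde, `CC=O`, with labels `C[CH:7]=[O:4]`. Its partner is `C=C=NO`, with labels `C=[C:8]=[N:9]O`. As drawn, N9-C8 rises to a double bond. C8 in this product bears no hydrogen; it is doubly bonded to the terminal methylene carbon on one side and to N9 on the opposite side, and N9 holds the hydroxyl group. Where does H8 stand between its two carbons at the saddle point, and how far has the bond from nitrogen to the carbonyl carbon come? The computed geometry shows lengths of 1.31 Å for C7-H8 and 1.46 Å for C8-H8 and 1.88 Å for N9-C7 at the saddle point of step 2. For the two bonds to H8 there are a bond order of 0.49 for C7-H8 and a bond order of 0.33 for C8-H8. The two ring bonds at N9 have a bond order of 0.46 for N9-C7 and a bond order of 1.33 for N9-C8. In energy the fragmentation has a barrier of 93.6 kcal/mol for step 2. Its two sides give a reaction energy of 40.1 kcal/mol for step 2. For the back reaction of the two fragments there is a reverse barrier of 53.5 kcal/mol for step 2.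

What does the energy profile look like when the two steps are laid end to end? We have joined these steps, which the data set holds as separate entries: one entry's product is the next entry's reactant, and its energies in the two entries agree within 0.05 kcal/mol. The numbers do not say that a molecule would take this road. The joined profile has the product of step 1 lying 16.6 kcal/mol below the starting molecule. Two saddle points flank that molecule: from the product of step 1 the way back is lower than the way on: 65.7 kcal/mol back over step 1's saddle point, 93.6 kcal/mol on over step 2's. For the two fragments: the end of this chain lies 23.5 kcal/mol above the starting molecule. On the two steps set side by side: judged by electronic energy, step 2 is the slowest step of this chain: its barrier, 93.6 kcal/mol, is the largest, and it is also the largest rise to any later saddle point. On the top of the profile: the saddle point of step 2, 77.0 kcal/mol above the starting molecule, is the highest point of this chain. On the place of that saddle point in the profile: the product of step 1 lies 16.6 kcal/mol below the starting molecule; step 2's barrier is 93.6 kcal/mol; so its saddle point lies 77.0 kcal/mol above the starting molecule.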